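Question: for the rearrangement `O[CH:4]1[O:7]O[C:5]12C[O:6]2>>O[CH:4]1[O:6]C[C:5]12O[O:7]2`, how high is the barrier, what do the changing bonds look like at the saddle point, and how did a forecast made from the structures alone compare?

The forecaster could see the two drawn structures, the list of bonds that change, and the level and medium that were asked for; no computed number was available to it. The drawings show this. In the reactant `O[CH:4]1[O:7]O[C:5]12C[O:6]2` the carbons C4 and C5 are neighbours in a four-membered ring that holds a peroxide unit, and O7 of that unit is attached to C4. C5 is a spiro centre and also carries O6 in a three-membered ring. In the product `O[CH:4]1[O:6]C[C:5]12O[O:7]2` the two oxygens have changed carbons. C4-O7 breaks and C5-O7 forms, which leaves O7 in a three-membered ring on C5. C5-O6 breaks and C4-O6 forms, which places O6 in a four-membered ring. C4 keeps its hydroxyl group throughout.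

The forecaster pictured two oxygen shifts in opposite directions across the bond between C4 and C5, with each oxygen expected to bridge both carbons at the saddle point. It reasoned that such a shift should be costly, since an ordinary carbon-oxygen bond would have to stretch while its replacement would only be starting to form. The forecaster mistakenly judged that neither carbon could support a cation or a radical (in fact the hydroxyl group can stabilise either one at C4), so it expected no relief from that side. It thought that the hydroxyl group on C4 would assist the departure of O7 from C4, so that C4-O7 should be stretched further than C5-O7 at the saddle point. The forecaster argued that the exchange of rings should cost or release next to nothing, and it concluded that the transition state would be central. For the barrier it guessed a value that it thought usual for four-centre reorganisations in small rings.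

Now the computed geometry, where the reacting atoms form a ring of four atoms. For the bond that O7 makes, the optimised saddle point has C5-O7 measuring 1.76 Å at the transition state, on the way to C5-O7 measuring 1.37 Å at the product end of the path. The blind forecast of 1.88 Å for C5-O7 at the transition state was 0.12 Å too long, which counts as a hit. The bond that O7 gives up starts as C4-O7 measuring 1.45 Å at the reactant end of the path, and the saddle point shows C4-O7 measuring 2.25 Å at the transition state. On this distance, the forecast of 1.97 Å for C4-O7 was 0.28 Å too short. For O6 the corresponding pair is C5-O6 measuring 1.80 Å and C4-O6 measuring 2.24 Å.

How far has each bond come? A word on definitions: the bond orders are of Wiberg's kind, in the IAO basis and the charges are IAO charges, at B3LYP-D3(BJ)/def2-SVP. For the two breaking bonds, C4-O7 has covered 80% of the way to its product bond order at the transition state and C5-O6 has covered 61% of the way to its product bond order. For the two forming bonds, C5-O7 has covered 37% of the way to its product bond order and C4-O6 has covered 21% of the way to its product bond order. Over the whole set, the four forming and breaking bonds have made 50% of their change in bond order on average. As to the position of the saddle point, the blind forecast that the transition state would be central holds: the transition state is central.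

The energies remain, and their convention is stated once: what follows is electronic energy at M06-2X/def2-TZVP on geometries from B3LYP-D3(BJ)/def2-SVP in the gas phase wherever nothing else is named, with each barrier counted from the minimum at the reactant end of the path. The two ends of the path are separated by a reaction energy in electronic energy between the minima at the two ends of the path at M06-2X/def2-TZVP//B3LYP-D3(BJ)/def2-SVP in the gas phase that comes to -3.0 kcal/mol. The climb to the saddle point comes out as a 70.7 kcal/mol barrier in electronic energy above the minimum at the reactant end of the path at M06-2X/def2-TZVP//B3LYP-D3(BJ)/def2-SVP in the gas phase. The blind forecast of 42.0 kcal/mol for the barrier in electronic energy above the minimum at the reactant end of the path at M06-2X/def2-TZVP//B3LYP-D3(BJ)/def2-SVP in the gas phase was 28.7 kcal/mol too low.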